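Which bonds change in the step `C=CC[N+:8](=[CH2:9])[O-:5].C/[CH:2]=[CH:6]/[N+](=O)[O-]>>C=CC[N:8]1[CH2:9][C@H:2](C)[C@@H:6]([N+](=O)[O-])[O:5]1`, and how high is its barrier?

Two bonds have to be made, C9-C2 and O5-C6, and no bond is broken as drawn. C9-N8 drops to a single bond, and C2-C6 drops to a single bond. N8-O5 is drawn as a single bond on both sides. Each partner gives up one pi bond, and two sigma bonds stand in their place.

In the nitrone, N8 carries three groups: the allyl group, O5, and the methylene end C9, to which it is doubly bonded. N8 bears a formal positive charge and O5 a formal negative one. The chain C9, N8, O5 supplies three atoms of the new ring. The alkene supplies two: C2, which carries the methyl group, and C6, which carries the nitro group, and these two substituents are drawn trans across C2-C6.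

The product therefore holds a five-membered ring, running N8, C9, C2, C6, O5 and back to N8. The drawing also says which end meets which: the methylene carbon C9 joins the methyl-bearing C2, and O5 joins the nitro-bearing C6. C2 and C6 both become stereocentres, and N8 and O5 are formally neutral in the product. The terminal double bond of the allyl group stands on both sides and takes no part in the step. No hydrogen changes place, and the product holds every atom of both partners.

The step passes through one transition state, where the reacting atoms form a ring of five atoms and the shape is endo. What remains is the height of the barrier to that saddle point.

Energies are electronic, at B3LYP-D3(BJ)/def2-SVP; the barrier is counted from the complex of the two partners; each number in a solvent rests on single points at the gas-phase geometries and is set against the gas phase; 0.5 kcal/mol or less counts as about the same. The calculation gives a barrier of 13.6 kcal/mol in the gas phase. The nitro group on C6 stands outside the five-membered ring of the product as drawn. In the conductor-like model acetonitrile lowers the barrier by 1.2 kcal/mol and toluene lowers it by 0.5 kcal/mol: the second counts as about the same as in the gas phase. In SMD acetonitrile lowers the barrier by 1.9 kcal/mol and toluene lowers it by 1.0 kcal/mol. For acetonitrile SMD leaves the barrier 0.7 kcal/mol below the conductor-like model's, the larger of the two gaps between the models. The charges are IAO charges. The labelled atoms are C9, N8 and O5 of the one partner and C2 and C6 of the other, and the bonds that change at them are C9-C2, O5-C6, C9-N8, C2-C6 and N8-O5. Signs aside, the labelled atoms bear 0.28 e less charge at the transition state than at the reactant end of the path. In every 100 steps computed alike whose labelled atoms bear over 0.10 e less charge, signs aside, at the transition state, acetonitrile in the conductor-like model lowers the barrier in 31, raises it in 33 and leaves it about the same in 36: this step belongs to the 31 with the lower barrier; in SMD acetonitrile lowers this step's barrier.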